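Let us start with what the forecaster has on the board and what it lacks. It has the two drawn structures, the list of bonds that change, and the name of the method. It has no energy, no distance, no frequency. The starting material is `OC[C@H:5]([C:2]#[CH:4])[O:6][CH:9]=[CH2:7]`, and we can read it atom by atom. C5 carries a hydroxymethyl group, the alkyne carbon C2 and the ether oxygen O6. C2 is triply bonded to the terminal carbon C4. O6 is joined to C9, and C9 is doubly bonded to the terminal carbon C7. The product is `OC[CH:5]=[C:2]=[CH:4][CH2:7][CH:9]=[O:6]`. Comparing the two drawings, C7-C4 forms and O6-C5 breaks. C9-O6 rises to a double bond, and C5-C2 rises to a double bond. C7-C9 drops to a single bond, and C2-C4 drops from a triple to a double bond. The atoms O6, C9, C7, C4, C2 and C5 close a loop once C7 reaches C4, so an ether and an alkyne go in, and an aldehyde and an allene come out.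

From this alone the forecaster reasoned toward a barrier. It reasoned that the step is a pericyclic shift whose cost should come from the electronic reorganisation of the whole loop, with the hydroxymethyl group expected to be a spectator. It thought the alkyne would add to the cost, since a linear triple bond would have to bend toward the shape of an allene. On the two distances, the forecaster expected the breaking of the carbon-oxygen bond to run a little ahead, since it thought the ether oxygen should leave readily. The forecaster assumed that the two carbons meant to join would both be rich in electrons, so it expected a long forming distance and a clearly stretched ether bond. On the position of the saddle point, the forecaster argued that turning an ether and an alkyne into a carbonyl and an allene should release much energy, so the transition state should lie toward the reactant side.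

Now we turn to the computed saddle point, where the reacting atoms form a ring of six atoms. It has a single imaginary frequency of 459i cm-1, and along the path the bonds change in one stage. We look at the new carbon-carbon contact, and the optimised structure has C7-C4 measuring 2.33 Å at the transition state. The forecast of 2.25 Å for C7-C4 came out 0.08 Å too short, which counts as a hit. At the far end this same pair of atoms settles down, with C7-C4 measuring 1.51 Å at the product end of the path.

Next we ask about the ether bond. We begin from O6-C5 measuring 1.43 Å at the reactant end of the path. At the top of the path we find O6-C5 measuring 1.86 Å at the transition state. On this distance, the forecast of 1.92 Å for O6-C5 came out 0.06 Å too long, which counts as a hit.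

Then the height of the climb, which needs a convention, so let us write it at the side of the board: the level is ωB97M-V/def2-TZVP//B3LYP-D3(BJ)/def2-SVP in the gas phase and the energies are given in electronic energy, unless something else is named; a barrier is counted from the minimum at the reactant end of the path. With that fixed, the calculation gives a barrier of 29.6 kcal/mol in electronic energy above the minimum at the reactant end of the path at ωB97M-V/def2-TZVP//B3LYP-D3(BJ)/def2-SVP in the gas phase. As to that number, the blind forecast of 30.0 kcal/mol for the barrier in electronic energy above the minimum at the reactant end of the path at ωB97M-V/def2-TZVP//B3LYP-D3(BJ)/def2-SVP in the gas phase came out 0.4 kcal/mol too high, which counts as a hit. The other side of the profile shows a reaction energy in electronic energy between the minima at the two ends of the path at ωB97M-V/def2-TZVP//B3LYP-D3(BJ)/def2-SVP in the gas phase that comes to -21.8 kcal/mol.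

What remains is how far the bonds have come at the saddle point. One more note on the board: bond orders are Wiberg bond orders in the IAO basis and charges are IAO charges, at B3LYP-D3(BJ)/def2-SVP. The analysis shows a C7-C4 bond order of 0.27 at the transition state and an O6-C5 bond order of 0.47. Around the remaining edges of the ring we read a C9-O6 bond order of 1.32, a C5-C2 bond order of 1.32 and a C7-C9 bond order of 1.57. The former triple bond keeps a C2-C4 bond order of 2.51. Counted as progress, the two forming and breaking bonds have made 38% of their change in bond order on average. Where the saddle point lies on the path is our closing question: the blind forecast that the transition state would be early holds: this is an early transition state.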